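On seeing `C[N:2](C)[C@H:7](N)/[CH:5]=[N:1]\O>>C[N:2](C)[C@@H:5]1[N:1](O)[C@H:7]1N`, the thing that strikes a chemist is that the dimethylamino group has changed carbons. In the reactant, N2 is bonded to C7, and C7 also carries the amino group and is joined to the oxime carbon C5. The oxime nitrogen N1 bears the hydroxyl group. In the product, N2 is bonded to C5, and C5, N1 and C7 make up a three-membered ring. The amino group stays on C7 and the hydroxyl group stays on N1. So C7-N2 breaks, N2-C5 forms, C7-N1 forms and C5-N1 drops to a single bond.

The forecaster thought of all this as one concerted move. The forecaster pictured the lone pair of N1 attacking C7 as N2 departed. It reasoned that N2 would never leave as a free fragment and would bridge across to C5. It argued that C5 should become electron poor as the double bond was consumed. The amino group was thought to help by easing positive character on C7. Even with that help, the forecaster reasoned that the barrier would have to pay for a broken carbon-nitrogen single bond, a closing three-membered ring and a shift across a substituted carbon.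

For the geometry, the forecaster pictured N2 as a bridge, roughly equidistant from the two carbons. It reasoned that C7-N2 should stay somewhat shorter than N2-C5 because C7 would hold on to the departing nitrogen. The forecaster concluded that the transition state would be central, with bond making and bond breaking about equally advanced and the ring partly closed.

Now to the calculation. The level is M06-2X/def2-TZVP//B3LYP-D3(BJ)/def2-SVP in the gas phase and the energies are given in electronic energy, unless something else is named; a barrier is counted from the minimum at the reactant end of the path. For this step the calculation gives a 67.2 kcal/mol barrier in electronic energy above the minimum at the reactant end of the path at M06-2X/def2-TZVP//B3LYP-D3(BJ)/def2-SVP in the gas phase. The blind forecast of 48.0 kcal/mol for the barrier in electronic energy above the minimum at the reactant end of the path at M06-2X/def2-TZVP//B3LYP-D3(BJ)/def2-SVP in the gas phase lies 19.2 kcal/mol under the calculated value. The step to the product `CN(C)[C@H]1[C@H](N)N1O` carries a reaction energy of 17.5 kcal/mol in electronic energy between the minima at the two ends of the path at M06-2X/def2-TZVP//B3LYP-D3(BJ)/def2-SVP in the gas phase.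

Next comes the geometry of the saddle point, where the reacting atoms make a ring of four atoms. The optimised structure has N2-C5 at 1.59 Å at the transition state. The forecast of 2.15 Å for N2-C5 is 0.56 Å longer than the calculated value. The product end of the path has N2-C5 at 1.42 Å at the product end of the path.

The reactant end of the path has C7-N2 at 1.47 Å at the reactant end of the path. The saddle point has C7-N2 at 2.12 Å at the transition state. For this breaking bond, the forecast of 2.05 Å for C7-N2 is 0.07 Å shorter than the calculated value and counts as a hit. The ring closure shows C7-N1 at 2.43 Å, and the product end of the path has C7-N1 at 1.47 Å at the product end of the path.

By bond order is meant the Wiberg bond order in the IAO basis, by charge the IAO charge, at B3LYP-D3(BJ)/def2-SVP. How far has each bond come? The saddle point has an N2-C5 bond order of 0.71 at the transition state, a C7-N2 bond order of 0.31 and a C7-N1 bond order of 0.13. The old double bond stands at a C5-N1 bond order of 1.28. N2-C5 stands at 68% of its change in bond order, and C7-N2 stands at 68% of its change in bond order. C7-N1 stands at 11% of its change in bond order. Along the path N2-C5 changes before C7-N1, and along the path C7-N1 lags behind C7-N2. The calculation also returns a synchronicity of 0.62 at the transition state. The path has a single stage. The three forming and breaking bonds have made 49% of their change in bond order on average at the transition state. On the look of the saddle point, the blind forecast that the transition state would be central holds: this is a central transition state.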